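`C/[N+:8]([O-:6])=[CH:9]/C1CC1.C/[CH:2]=[CH:4]\CC#N`

Here are the bonds you have to make today, C9-C2 and O6-C4, and here is the step that makes them: `C/[N+:8]([O-:6])=[CH:9]/C1CC1.C/[CH:2]=[CH:4]\CC#N>>C[N:8]1[O:6][C@H:4](CC#N)[C@H:2](C)[C@H:9]1C1CC1`. Read it from the left. The left partner has N8 carrying a methyl group and a formal positive charge, O6 carrying a formal negative charge, and C9 carrying a cyclopropyl ring. The right partner has a double bond between C2 and C4, with a methyl group on C2 and a methylene group bearing the cyano group on C4. What has to break? As drawn, no bond breaks. C9-N8 drops to a single bond, and C2-C4 drops to a single bond. Go round the atoms and you see a ring of five atoms close: N8, O6, C4, C2, C9. As drawn, from left to right, this step is a 1,3-dipolar cycloaddition of a nitrone to an alkene. The transition state of this step is endo.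

What do you want to know? How high is the barrier, and does that height stay one number once you change the kind of energy or the method? To begin, the level is ωB97M-V/def2-TZVP//B3LYP-D3(BJ)/def2-SVP in the gas phase, the energies are given in electronic energy and a barrier is counted from the separated molecules, unless something else is named. The calculation gives a barrier of 15.6 kcal/mol above the separated molecules, in electronic energy at ωB97M-V/def2-TZVP//B3LYP-D3(BJ)/def2-SVP in the gas phase.

Is that the barrier? It is one of several correct numbers for one and the same saddle point. Walk through the kinds of energy, beginning from that bare electronic value. Next comes a barrier of 17.1 kcal/mol above the separated molecules, in electronic energy with zero-point energy at ωB97M-V/def2-TZVP//B3LYP-D3(BJ)/def2-SVP in the gas phase. Then you meet a barrier of 16.3 kcal/mol above the separated molecules, in enthalpy at ωB97M-V/def2-TZVP//B3LYP-D3(BJ)/def2-SVP in the gas phase. What about free energy? The saddle point stands at a barrier of 31.5 kcal/mol above the separated molecules, in free energy (harmonic, 1 atm) at ωB97M-V/def2-TZVP//B3LYP-D3(BJ)/def2-SVP in the gas phase. Change the treatment of the low modes, and the figure is a barrier of 31.4 kcal/mol above the separated molecules, in free energy (low modes after Grimme, 1 atm) at ωB97M-V/def2-TZVP//B3LYP-D3(BJ)/def2-SVP in the gas phase. A standard state is the reference concentration or pressure at which the free energy of each species is quoted, and for a dissolved species it is a fixed concentration. What happens when you change it? The harmonic treatment then gives a barrier of 29.6 kcal/mol above the separated molecules, in free energy (harmonic, 1 M) at ωB97M-V/def2-TZVP//B3LYP-D3(BJ)/def2-SVP in the gas phase. The low-mode treatment gives a barrier of 29.5 kcal/mol above the separated molecules, in free energy (low modes after Grimme, 1 M) at ωB97M-V/def2-TZVP//B3LYP-D3(BJ)/def2-SVP in the gas phase.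

Now hold the structures still and change the method. Level after level on the same structures (the saddle point and the minima on both sides, from B3LYP-D3(BJ)/def2-SVP), the barrier in electronic energy above the separated molecules in the gas phase reads 9.8 kcal/mol at B3LYP-D3(BJ)/def2-SVP, 11.2 kcal/mol at M06-2X/6-31G(d), 17.0 kcal/mol at M06-2X/def2-TZVP, 14.3 kcal/mol at PBE0-D3(BJ)/def2-TZVP and 15.6 kcal/mol at ωB97M-V/def2-TZVP. How does each stand against the level that made the geometry? In the first case, in electronic energy in the gas phase, the change from B3LYP-D3(BJ)/def2-SVP to M06-2X/6-31G(d)//B3LYP-D3(BJ)/def2-SVP raises the barrier, counted from the separated molecules, by 1.4 kcal/mol. Next, in electronic energy in the gas phase, the change from B3LYP-D3(BJ)/def2-SVP to M06-2X/def2-TZVP//B3LYP-D3(BJ)/def2-SVP raises the barrier, counted from the separated molecules, by 7.2 kcal/mol. Last, in electronic energy in the gas phase, the change from B3LYP-D3(BJ)/def2-SVP to PBE0-D3(BJ)/def2-TZVP//B3LYP-D3(BJ)/def2-SVP raises the barrier, counted from the separated molecules, by 4.5 kcal/mol.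

Where does the step lead? The step ends with a reaction energy that comes to -22.0 kcal/mol between the minima at the two ends of the path, in electronic energy at ωB97M-V/def2-TZVP//B3LYP-D3(BJ)/def2-SVP in the gas phase. The same step shows a reaction energy that comes to -15.0 kcal/mol between the minima at the two ends of the path, in electronic energy at B3LYP-D3(BJ)/def2-SVP in the gas phase.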